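Two paths lead from the same pair of molecules, the dipole `C/[N+:7]([O-:9])=[CH:5]/C1CC1` and the alkene `N#C/[CH:1]=[CH:4]\C#N`. In the dipole, C5 carries a cyclopropyl group and a hydrogen and is double-bonded to N7, the middle atom; N7 also carries a methyl group and the oxygen O9, with a positive formal charge on N7 and a negative one on O9. In the alkene, C1 and C4 are joined by the double bond, and each of these two carbons bears one cyano group. The reaction on the endo path is drawn as `C/[N+:7]([O-:9])=[CH:5]/C1CC1.N#C/[CH:1]=[CH:4]\C#N>>C[N:7]1[O:9][C@H:4](C#N)[C@H:1](C#N)[C@H:5]1C1CC1`. Reading across the arrow, two bonds form, C5-C1 and O9-C4: the two ends of the dipole close onto the two ends of the alkene. In the same step C5-N7 drops to a single bond, and C1-C4 drops to a single bond. The ring that closes has five members, N7, O9, C4, C1 and C5, taken around it. The cyclopropyl group stays on C5, the methyl group on N7, and one cyano group each on C1 and C4. The exo path makes the very same bonds as drawn. What differs is the name of the path, endo or exo, with the cyano group as the reference, and the product it delivers: `C[N:7]1[O:9][C@H:4](C#N)[C@H:1](C#N)[C@H:5]1C1CC1` on the endo path and `C[N:7]1[O:9][C@H:4](C#N)[C@H:1](C#N)[C@@H:5]1C1CC1` on the exo path. Both products carry drawn configurations at C4, C1 and C5, and the two drawings part only at C5, the ring carbon with the cyclopropyl group.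

Progress along each path is read from bond orders, and the bond orders are of Wiberg's kind, in the IAO basis, at B3LYP-D3(BJ)/def2-SVP. Three questions stand open at this fork. How high does each transition state stand above the separated molecules? How far have the two new bonds come at each transition state? And how do the two products compare in energy? For everything that follows, the setting, unless another is named: electronic energy, ωB97M-V/def2-TZVP//B3LYP-D3(BJ)/def2-SVP, the gas phase, with a barrier measured from the separated molecules.

Each path is one reaction step, and at its transition state the reacting atoms form a ring of five atoms. Where along the path does each of them stand? The transition state is central in both paths. Now the heights of the two transition states. From the endo path to the exo path the barrier in electronic energy above the separated molecules at ωB97M-V/def2-TZVP//B3LYP-D3(BJ)/def2-SVP in the gas phase goes up by 2.2 kcal/mol, from 4.7 kcal/mol to 6.9 kcal/mol. On these numbers, the endo path is favoured over the exo path, of the paths computed.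

What do the bonds at the two transition states show, set side by side? The two paths are about the same in the mean share of their change in bond order that the two forming bonds have made, the share of its change in bond order that C5-C1 has made, the share of its change in bond order that O9-C4 has made and the synchronicity, all at the transition state. For the pair of forming bonds on the exo path, at the exo transition state, C5-C1 and O9-C4 are about equally far along. The two products come next. The reaction energy in electronic energy between the separate, relaxed molecules of the two sides at ωB97M-V/def2-TZVP//B3LYP-D3(BJ)/def2-SVP in the gas phase on the exo path, -28.8 kcal/mol, is higher than that on the endo path, -30.2 kcal/mol. The two transition states also carry a second pair of barrier values, and the barrier in electronic energy above the separated molecules at B3LYP-D3(BJ)/def2-SVP in the gas phase on the exo path, 3.1 kcal/mol, is higher than that on the endo path, 0.7 kcal/mol.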